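What does it cost this radical to make its one new bond? I write the step down: `N1(CCN(c2c(cc(c(c2)Cl)C(N(c2c(OC)ccc(-c3sc4ccccc4n3)[c:8]2)C[CH:3]=[CH2:1])=O)[N+]([O-])=O)CC1)C>>C1CN(CCN1C)c1cc(Cl)c(cc1[N+](=O)[O-])C(=O)N1c2c(ccc(-c3sc4c(n3)cccc4)[c:8]2[CH2:1][CH:3]C1)OC`

The drawing shows a closure of a six-membered ring by an aryl radical at an allyl group.

I begin with C8. It is a ring carbon with no hydrogen, and it bears the unpaired electron. One neighbour of C8 carries the benzothiazolyl group. The other neighbour carries the nitrogen. That nitrogen holds two groups: the allyl group and the amide carbonyl, whose aryl ring bears chlorine, a nitro group and a methylpiperazine. C3 is the inner alkene carbon of the allyl group. C1 is its terminal methylene.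

I count the changes I can draw. C1-C8 forms. C1-C3 becomes single. In the product, the unpaired electron sits on C3.

Two questions now. How long is the new bond at the saddle point? How far has C1-C3 stretched there? I need a reference for the second one. The reactant gives me C1-C3 measuring 1.32 Å at the reactant end. The transition state has C1-C8 at 2.32 Å at the transition state, alongside C1-C3 measuring 1.35 Å in the transition structure. The product has C1-C8 measuring 1.51 Å in the path's last minimum, alongside C1-C3 measuring 1.49 Å at the product end.

I have the geometry, and I turn to the opening question. For the energies, barriers start from the starting minimum, as gas-phase electronic energy. The energies and geometries were taken from a neural network potential, OrbMol v2. This closure faces a barrier of 4.4 kcal/mol. One starting conformer lies behind the barrier.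

One thing remains: where does the step finish? It carries a reaction energy of -35.4 kcal/mol between the two end minima. The potential approximates ωB97M-V with def2-TZVPD.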